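Which bonds have to be made and broken in `CO[C@H:7]1[C:3](=O)[CH:2]=[C:4]1C1CC1>>CO/[CH:7]=[C:4](\C1CC1)[CH:2]=[C:3]=O`? As drawn, from left to right, this step is an electrocyclic ring opening of a cyclobutenone to a vinylketene. You can answer the question with the labels alone. C3-C7 breaks, and no pair of atoms that were apart in the reactant becomes bonded, so nothing forms. What happens to the other ring bonds? C3-C2 rises to a double bond, C4-C7 rises to a double bond, and C2-C4 drops to a single bond.

Now look at what sits on these atoms in the reactant. You walk around a four-membered ring: C3 to C2, C2 to C4, C4 to C7, and C7 back to C3. C3 is the carbonyl carbon, bonded to its oxygen. C2 carries one hydrogen and is double-bonded to C4. C4 carries a cyclopropyl group. C7 carries one hydrogen and a methoxy group, and it is the one stereocentre in the drawing. Does any of these groups appear in the list of changes? None does: the three-membered ring stays closed, and the methoxy group stays on its carbon.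

And what is new in the product? The four-membered ring has opened into a chain, and C3 now bears its oxygen and C2 through two double bonds, a ketene end. C7 has become an alkene carbon, so the stereocentre is gone. The product is drawn with the methoxy oxygen and the cyclopropyl group on the same side of C4-C7.

Geometries from B3LYP-D3(BJ)/def2-SVP; on them electronic energies in the gas phase, barriers from the reactant at its lowest located minimum. +3.7 kcal/mol: by so much this step's barrier moves from B3LYP-D3(BJ)/def2-SVP, 20.9 kcal/mol, to ωB97M-V/def2-TZVP, 24.6 kcal/mol. In its class, 578 steps computed alike, the same change comes to +3.4 kcal/mol in the median and to between +2.4 kcal/mol and +4.4 kcal/mol in eight of ten: this step lies inside that span. A next step of this class computed alike: its barrier at B3LYP-D3(BJ)/def2-SVP plus the class's median, give or take 1.0 kcal/mol, is what to expect at ωB97M-V/def2-TZVP: it held in eight of ten or more of these steps. On this step itself 20.9 kcal/mol with the median added gives 24.3 kcal/mol, 0.3 kcal/mol from the 24.6 kcal/mol at ωB97M-V/def2-TZVP: within that allowance.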